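`C=[CH:4]CC1C=C1.N=[C:9]=[NH:5]`

Four atoms make up the ring in which the bonds change at the saddle point: C4, H4, N5 and C9. The whole step is `C=[CH:4]CC1C=C1.N=[C:9]=[NH:5]>>[H]/N=[C:9](/[NH2:5])[C:4](=C)CC1C=C1`. In the alkene `C=[CH:4]CC1C=C1`, C4 is the inner carbon of the terminal vinyl group; it carries H4 and the methylene group that leads to the cyclopropene ring. In `N=[C:9]=[NH:5]`, the central carbon C9 holds two double bonds to nitrogen, one of them to N5. The product `[H]/N=[C:9](/[NH2:5])[C:4](=C)CC1C=C1` keeps the carbon-carbon double bond of the vinyl group and the three-membered ring untouched. Within the ring of reacting atoms, C9-C4 forms and joins the two molecules. N5-H4 forms, and C4-H4 breaks, so that the hydrogen passes from carbon to nitrogen. C9-N5 drops to a single bond, which leaves N5 as an amino nitrogen, while the other nitrogen stays doubly bonded to C9.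

All of this is read from the drawn structures; the height of the saddle point is a matter for the calculation. How high is the barrier at the level at which the geometries were optimised, and what do the other levels give as single points on those structures? For every energy named below, the level is B3LYP-D3(BJ)/def2-SVP in the gas phase and the energies are given in electronic energy, unless something else is named; a barrier is counted from the separated molecules. At the geometry's own level the result is a 55.8 kcal/mol barrier in electronic energy above the separated molecules at B3LYP-D3(BJ)/def2-SVP in the gas phase.

Three sets of single points remain, and their names suggest the order in which to take them. The calculation yields a 62.7 kcal/mol barrier in electronic energy above the separated molecules at B3LYP/def2-SVP//B3LYP-D3(BJ)/def2-SVP in the gas phase. Set against B3LYP-D3(BJ)/def2-SVP, B3LYP/def2-SVP//B3LYP-D3(BJ)/def2-SVP raises the barrier, counted from the separated molecules, by 6.8 kcal/mol, both in electronic energy in the gas phase. Next comes a 63.0 kcal/mol barrier in electronic energy above the separated molecules at M06-2X/def2-TZVP//B3LYP-D3(BJ)/def2-SVP in the gas phase. Set against B3LYP-D3(BJ)/def2-SVP, M06-2X/def2-TZVP//B3LYP-D3(BJ)/def2-SVP raises the barrier, counted from the separated molecules, by 7.1 kcal/mol, both in electronic energy in the gas phase. There remains a 62.2 kcal/mol barrier in electronic energy above the separated molecules at ωB97M-V/def2-TZVP//B3LYP-D3(BJ)/def2-SVP in the gas phase. Set against B3LYP-D3(BJ)/def2-SVP, ωB97M-V/def2-TZVP//B3LYP-D3(BJ)/def2-SVP raises the barrier, counted from the separated molecules, by 6.3 kcal/mol, both in electronic energy in the gas phase.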